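`C[C@@:6]1(Oc2ccccc2)[CH2:9][C:4](=O)[CH2:8]1`

Study note on one step, for later. C6 carries a methyl group and a phenoxy group, C4 is the carbonyl carbon, and C8 and C9 are methylene groups, each bonded to both C6 and C4. The ring as drawn has four atoms. The drawn step: `C[C@@:6]1(Oc2ccccc2)[CH2:9][C:4](=O)[CH2:8]1>>C[C:6](Oc1ccccc1)=[CH2:8].O=[C:4]=[CH2:9]`. The step drawn here, read from left to right, is a [2+2] cycloreversion of a cyclobutanone to a ketene and an alkene.

Reading the two sides, C9-C6 breaks and C8-C4 breaks. C6-C8 rises to a double bond in the alkene, and C9-C4 rises to a double bond in the ketene. C4 keeps its oxygen, and C6 keeps its methyl and phenoxy groups.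

The saddle point and the minima on both sides were optimised at B3LYP-D3(BJ)/def2-SVP in the gas phase. Every other level here is a single point on those structures. Open questions for these notes: how high is the barrier at each level, what does the whole step cost at each level, and how far apart do the levels put the barrier?

Unless something else is named, an energy here is an electronic energy at B3LYP-D3(BJ)/def2-SVP in the gas phase, and a barrier is counted from the reactant at its lowest located minimum. Start with the level of the geometry, where the saddle point lies at a barrier of 40.4 kcal/mol at B3LYP-D3(BJ)/def2-SVP in the gas phase, in electronic energy, above the reactant at its lowest located minimum. Keep the basis set and switch the dispersion term off, and the calculation has a barrier of 41.0 kcal/mol at B3LYP/def2-SVP//B3LYP-D3(BJ)/def2-SVP in the gas phase, in electronic energy, above the reactant at its lowest located minimum. With another functional and another basis set, the saddle point stands at a barrier of 43.6 kcal/mol at PBE0-D3(BJ)/def2-TZVP//B3LYP-D3(BJ)/def2-SVP in the gas phase, in electronic energy, above the reactant at its lowest located minimum.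

Now the cost of the whole step, in the same order of levels. The calculation puts the two products at a 24.0 kcal/mol reaction energy at B3LYP-D3(BJ)/def2-SVP in the gas phase, in electronic energy, between the separate, relaxed molecules of the two sides. The single point with the dispersion term switched off comes to an 18.3 kcal/mol reaction energy at B3LYP/def2-SVP//B3LYP-D3(BJ)/def2-SVP in the gas phase, in electronic energy, between the separate, relaxed molecules of the two sides. The last single point comes to a 26.9 kcal/mol reaction energy at PBE0-D3(BJ)/def2-TZVP//B3LYP-D3(BJ)/def2-SVP in the gas phase, in electronic energy, between the separate, relaxed molecules of the two sides.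

Back to the barrier, for the shifts against the level of the geometry. At B3LYP-D3(BJ)/def2-SVP, in electronic energy, the D3(BJ) dispersion term moves the barrier, counted from the reactant at its lowest located minimum, by 0.6 kcal/mol, which counts as about the same. For the change of functional and basis set, going from B3LYP-D3(BJ)/def2-SVP to PBE0-D3(BJ)/def2-TZVP//B3LYP-D3(BJ)/def2-SVP, in electronic energy in the gas phase, raises the barrier, counted from the reactant at its lowest located minimum, by 3.2 kcal/mol.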